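What barrier does this step face, `Cn1c(C(NC2CC2)=O)c(-c2ccc(c(c2)Cl)C)c2c1ccc[n:5]2.[CH3:3][Cl:9]>>c12c([n+:5]([CH3:3])ccc2)c(-c2ccc(C)c(Cl)c2)c(C(NC2CC2)=O)n1C.[Cl-:9]`, and how long are the changing bonds at its transition state?

The forecaster's first thought was that two neutral molecules would become a cation and an anion, and it reasoned that this separation of charge should be costly.

The drawing shows a halide displacement at carbon by a pyridine-type ring nitrogen.

Read the drawing with me. N5 belongs to a six-membered ring that shares an edge with a five-membered ring. The nitrogen of that five-membered ring bears a methyl group, and its carbons bear a cyclopropyl amide group and an aryl ring carrying chlorine and a methyl group. In chloromethane, C3 holds Cl9. On the right, N5 bears the methyl group as a cationic ring nitrogen, and Cl9 stands alone as chloride. So the N5-C3 bond forms and the C3-Cl9 bond breaks.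

The forecaster reasoned that the substrate would help in one way. It thought the fused five-membered ring would push electron density toward N5 and make N5 a better donor than the nitrogen of plain pyridine. It expected the large framework to spread the developing positive charge. The forecaster also reasoned that the aryl group near N5 would hinder one side of the lone pair, and it judged that some cost should remain although a methyl group is a small electrophile. It expected a slight gain from weak contacts between the departing chloride and ring hydrogens. The forecaster expected a barrier somewhat below that of simple amines and close to that of an activated pyridine. It expected C3-Cl9 to be well stretched at the saddle point and N5-C3 to be fairly advanced, because the charge should become affordable only with the two partners close together. It pictured N5-C3 as clearly longer there than in the product.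

Now for the energies: values are gas-phase electronic energy, measured from the separate molecules, except where stated. Behind both energies and geometries stands OrbMol v2, a neural network potential. For this step the calculation arrives at a barrier that comes to 27.6 kcal/mol. The blind guess of 26.0 kcal/mol for the barrier turned out 1.6 kcal/mol too low. The path was traced from a single initial conformer.

On to the geometry. Bond orders (Wiberg) and charges were taken from GFN2-xTB. Take C3-Cl9: the reactant side has C3-Cl9 at 1.79 Å at the reactant end of the path, and the saddle point has C3-Cl9 measuring 2.37 Å at the saddle. The guess of 2.40 Å for C3-Cl9 came out 0.03 Å too long.

The optimised saddle point carries C3-Cl9 with a bond order of 0.47 and N5-C3 with a bond order of 0.44. Its reacting atoms make an angle N5-C3-Cl9 of 178° in the transition state.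

Now the bond that forms. In the product the computation returns an N5-C3 separation of 1.49 Å at the product end of the path, and at the transition state it has an N5-C3 separation of 1.92 Å in the transition structure. The forecast of 2.00 Å for N5-C3 ended up 0.08 Å too long. The potential imitates ωB97M-V in def2-TZVPD.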